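`C[C:8]1=[CH:7]C[O:5][C:3]1=O`

Two bonds have to be dealt with before anything is said about energy. C7-O5 forms and C3-O5 breaks. The ring oxygen O5 leaves the carbonyl carbon C3 and attaches itself to the alkene carbon C7.

What does that do to the skeleton? The reactant `C[C:8]1=[CH:7]C[O:5][C:3]1=O` is a ring of five atoms in which O5 is joined to C3 and to a methylene group, and that methylene group is joined to C7. Once O5 is bonded to C7, a ring of three atoms exists: O5, C7 and the methylene carbon. C3, released from O5, keeps its carbonyl oxygen and its link to C8. In the drawn structures C8-C7 drops to a single bond, and C3-C8 rises to a double bond. The product is `C[C:8](=[C:3]=O)[C@@H:7]1C[O:5]1`, with a methyl group still on C8. At the saddle point the reacting atoms O5, C3, C8 and C7 form a ring of four atoms.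

What has to be known next is the height of the barrier, and a barrier is always a barrier at some level. Where were the structures found, and what is being counted? The convention needs stating once: unless something else is named, an energy here is an electronic energy at B3LYP-D3(BJ)/def2-SVP in the gas phase, and a barrier is counted from the minimum at the reactant end of the path. The other levels are single points on the structures optimised at B3LYP-D3(BJ)/def2-SVP.

How far does the barrier move when the level is changed? Which way does each change go? Does the dispersion term matter for a step inside one molecule?

Start with the dispersion term alone: at B3LYP-D3(BJ)/def2-SVP, in electronic energy, the D3(BJ) dispersion term moves the barrier, counted from the minimum at the reactant end of the path, by 0.2 kcal/mol, which counts as about the same. Next comes a change of level to another name: in electronic energy in the gas phase, the change from B3LYP-D3(BJ)/def2-SVP to M06-2X/def2-TZVP//B3LYP-D3(BJ)/def2-SVP raises the barrier, counted from the minimum at the reactant end of the path, by 5.9 kcal/mol. For the remaining level, in electronic energy in the gas phase, the change from B3LYP-D3(BJ)/def2-SVP to ωB97M-V/def2-TZVP//B3LYP-D3(BJ)/def2-SVP raises the barrier, counted from the minimum at the reactant end of the path, by 2.6 kcal/mol.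

With the shifts known, the barriers themselves can be set down in the same order of levels: with the saddle point and the minima on both sides kept as optimised at B3LYP-D3(BJ)/def2-SVP, the barrier in electronic energy above the minimum at the reactant end of the path in the gas phase comes to 79.9 kcal/mol at B3LYP-D3(BJ)/def2-SVP, 79.7 kcal/mol at B3LYP/def2-SVP, 85.8 kcal/mol at M06-2X/def2-TZVP and 82.5 kcal/mol at ωB97M-V/def2-TZVP.

One question remains: where does the product end of the path lie relative to the reactant end? The geometry's own level yields a reaction energy in electronic energy between the minima at the two ends of the path at B3LYP-D3(BJ)/def2-SVP in the gas phase that comes to 51.8 kcal/mol. Leaving out the dispersion term leads to a reaction energy in electronic energy between the minima at the two ends of the path at B3LYP/def2-SVP//B3LYP-D3(BJ)/def2-SVP in the gas phase that comes to 51.0 kcal/mol. The next single point has a reaction energy in electronic energy between the minima at the two ends of the path at M06-2X/def2-TZVP//B3LYP-D3(BJ)/def2-SVP in the gas phase that comes to 48.0 kcal/mol. The remaining single point returns a reaction energy in electronic energy between the minima at the two ends of the path at ωB97M-V/def2-TZVP//B3LYP-D3(BJ)/def2-SVP in the gas phase that comes to 50.5 kcal/mol.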